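`C/[CH:8]=[CH:4]/C.N#Cc1cccc([C:10](=[O:7])[O:3][OH:9])c1>>C[C@H:8]1[C@H:4](C)[O:9]1.N#Cc1cccc([C:10]([OH:7])=[O:3])c1`

`C/[CH:8]=[CH:4]/OC(F)(F)F.N#Cc1cccc([C:10](=[O:7])[O:3][OH:9])c1>>C[C@H:8]1[C@H:4](OC(F)(F)F)[O:9]1.N#Cc1cccc([C:10]([OH:7])=[O:3])c1`

The pair shown is made of two reactions of a single class: each time, from left to right as drawn, an epoxidation of an alkene by a peracid (the Prilezhaev reaction).

One swap between the two drawings: the group on C4 is methyl in the methyl member and trifluoromethoxy in the trifluoromethoxy member. Left-hand side, each time: an alkene and the peracid. In the alkene, C8 and C4 are joined by a double bond, with a methyl group on C8 and the varied group on C4 trans to it. The peracid has a benzene ring with a cyano group and, meta to that, C10; C10 is double-bonded to O7 and single-bonded to O3, O3 is bonded to O9, and O9 to H9. Right-hand side, each time: an epoxide and a carboxylic acid. The epoxide is a three-membered ring of C8, C4 and O9. In the acid, C10 is double-bonded to O3, and O7 carries the former H9. Bond count, for both members at once: C8-O9, C4-O9 and H9-O7 are new; O9-H9 and O9-O3 are gone. Bonds that stay but change type: C8-C4 drops to a single bond, O3-C10 rises to a double bond, C10-O7 drops to a single bond. The varied group sits directly on C4, one of the atoms whose bonds change, on both sides: on an alkene carbon at the left, on a ring carbon bonded to O9 at the right. The atom attached to C4 is carbon in the methyl member and oxygen in the trifluoromethoxy member.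

A difference of 1.0 kcal/mol or less is too close to call; above that, the lower reaction energy is the more negative or less positive one; the structures of reactants and products were optimised once, at B3LYP-D3(BJ)/def2-SVP, and both levels use them; either member's reaction energy is a difference between the separate, relaxed molecules of the two sides: right-hand side less left-hand side; the four reaction energies are electronic energies, computed for the gas phase.

At M06-2X/def2-TZVP the reaction energy of the methyl member is -56.8 kcal/mol and that of the trifluoromethoxy member -58.1 kcal/mol; the difference comes to 1.3 kcal/mol, and the lower value belongs to the trifluoromethoxy member.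

For the reaction energy at ωB97M-V/def2-TZVP the calculation returns -53.8 kcal/mol for the methyl member and -55.5 kcal/mol for the trifluoromethoxy member: the trifluoromethoxy member is lower in reaction energy by 1.7 kcal/mol.

Subtracting the methyl member's reaction energy from the trifluoromethoxy member's gives the energy of a formal exchange: the trifluoromethoxy member's reaction forwards, the methyl member's backwards.

The shifts from M06-2X/def2-TZVP to ωB97M-V/def2-TZVP are +3.0 kcal/mol (the methyl member) and +2.6 kcal/mol (the trifluoromethoxy member); with its sign, the difference is -1.3 kcal/mol before and -1.7 kcal/mol after the change, 0.4 kcal/mol apart.

The count for this class covers 756 pairs built from 492 reactions: the median shift of a reaction energy is 3.1 kcal/mol in size, the median change of a difference 0.2 kcal/mol; eight in ten differences change by 0.4 kcal/mol or less; of 420 pairs with a lower member at M06-2X/def2-TZVP, that member is still the lower at ωB97M-V/def2-TZVP in 391, the other one in none, and the call is too close in 29; this pair is one of the pairs counted for the class.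

Given a further pair from this class, take the difference at ωB97M-V/def2-TZVP to be its value at M06-2X/def2-TZVP: within 0.4 kcal/mol of that value eight times out of ten; of the 420 ranked pairs the ranking survives in 391; a difference changes by 0.2 kcal/mol in the median, a reaction energy on its own shifts by 3.1 kcal/mol: at least twice as much; the counts compare one setting with the other and give no verdict on either level.

This pair's own difference changes by 0.4 kcal/mol between the two settings, within the rule's 0.4 kcal/mol; at M06-2X/def2-TZVP as at ωB97M-V/def2-TZVP, the lower reaction energy belongs to the trifluoromethoxy member.

How often such an estimate holds was counted on some computed cases of the class; for further cases it may hold less often.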